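`N#Cc1ccc([N:7]=[N+:6]=[N-:9])cc1.C[C:5]([N+](=O)[O-])=[CH2:8]`

The bonds to be made are N7-C5 and N9-C8, in the step `N#Cc1ccc([N:7]=[N+:6]=[N-:9])cc1.C[C:5]([N+](=O)[O-])=[CH2:8]>>C[C@:5]1([N+](=O)[O-])[N:7](c2ccc(C#N)cc2)[N:6]=[N:9][CH2:8]1`. The step drawn here, read from left to right, is a 1,3-dipolar cycloaddition of an azide to an alkene.

What are the two molecules on the left? The first, `N#Cc1ccc([N:7]=[N+:6]=[N-:9])cc1`, is a benzene ring with two groups para to each other: a cyano group and an azide chain. That chain runs N7, N6, N9, with N7 on the ring. A double bond joins N7 to N6, and another joins N6 to N9. N6 has a formal plus charge and N9 a formal minus charge. The second molecule, `[CH2:8]=[C:5](C)[N+](=O)[O-]`, is a three-carbon alkene whose double bond joins C5 to C8.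

What sits at the reacting atoms? C5 carries a methyl group and a nitro group, bound through its nitrogen, and has no hydrogen. C8 is a methylene end with two hydrogens. N7 carries the benzene ring, and N9 is the end of the chain, bonded to N6 alone.

What stands on the right? One molecule, `C[C@@:5]1([N+](=O)[O-])[CH2:8][N:9]=[N:6][N:7]1c1ccc(C#N)cc1`, with a five-membered ring of C5, N7, N6, N9 and C8.

Which bonds are gone? No pair of atoms parts company as drawn. N7-N6 drops to a single bond, and C5-C8 drops to a single bond. The formal charges on N6 and N9 are absent from the product, where a double bond joins these two atoms. C5 now bears four different groups and is drawn with one configuration.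

Both levels are run on one set of geometries, from B3LYP-D3(BJ)/def2-SVP; each reaction energy is taken between the separate, relaxed molecules of the two sides; the comparison is of electronic energies in the gas phase. The reaction energy of this step is -26.0 kcal/mol at M06-2X/def2-TZVP, -29.8 kcal/mol at ωB97M-V/def2-TZVP; the shift is -3.8 kcal/mol. For this class (636 counted steps), shifts run from -4.0 kcal/mol to -2.8 kcal/mol in eight cases of ten, with a median of -3.4 kcal/mol; this step, one of those counted, lies inside that span. With a further step of this class in hand, take 3.4 kcal/mol off its reaction energy at M06-2X/def2-TZVP to estimate the one at ωB97M-V/def2-TZVP, allowing 0.6 kcal/mol (how far the span above reaches from its median); it is the shift's spread that the margin measures: how near either level comes to the true value is another matter. Worked on this step, -26.0 kcal/mol less 3.4 kcal/mol makes -29.4 kcal/mol, against -29.8 kcal/mol at ωB97M-V/def2-TZVP, a gap of 0.4 kcal/mol, inside the margin.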